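`C/[N:5]=[N+:2](\C)[N-:3]C(=O)C(F)(F)F.C/[CH:9]=[CH:7]/OC(F)(F)F>>C[N:5]1[N:2](C)[N:3](C(=O)C(F)(F)F)[C@@H:9](C)[C@@H:7]1OC(F)(F)F`

`C/[N:5]=[N+:2](\C)[N-:3]C(=O)C(F)(F)F.CO/[CH:7]=[CH:9]/C>>CO[C@H:7]1[N:5](C)[N:2](C)[N:3](C(=O)C(F)(F)F)[C@@H:9]1C`

Read from left to right, both reactions drawn here are of one class: each is a 1,3-dipolar cycloaddition of an azimine to an alkene.

Both reactions start from the same azimine, a chain of three nitrogen atoms. N5 carries a methyl group and is doubly bonded to N2, N2 carries another methyl group and the formal positive charge, and N3 carries the formal negative charge and a trifluoroacetyl group. The alkene in each reaction has a trans double bond between C7 and C9, and C9 carries a methyl group. In both reactions, N5-C7 and N3-C9 are the two new bonds, formed in the same step. N5-N2 drops to a single bond, and C7-C9 drops to a single bond; no bond of the drawing breaks outright. The one group that differs stands on C7: the trifluoromethoxy member has a trifluoromethoxy group there, the methoxy member a methoxy group. The oxygen of this group is bonded directly to C7, an atom that gains a bond in the reaction. The three fluorine atoms of the trifluoromethoxy member stand where the methoxy member has three hydrogen atoms, on the carbon beyond that oxygen. Each product is a neutral, saturated five-membered ring running through N5, N2, N3, C9 and C7. It keeps the methyl groups on N5, N2 and C9, the trifluoroacetyl group on N3 and the varied group on C7, and both C7 and C9 are drawn as defined stereocentres.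

The level B3LYP-D3(BJ)/def2-SVP and the gas phase apply to every barrier here; two barriers that lie 1.0 kcal/mol or less apart count as too close to call; both kinds of energy are computed on one set of geometries, optimised at B3LYP-D3(BJ)/def2-SVP, with the harmonic frequencies from there; a barrier means, for both members, the height above the separated molecules; the free energies are for 298.15 K, each molecule taken as an ideal gas at 1 atm; at the saddle point the two molecules move as one: of two molecules' translation and rotation only one molecule's is left, and the free energy counts that loss where the electronic energy does not. The members are compared by their exo transition states, and the endo ones are left out. Endo and exo go by the alkene's methyl group here, and not by its ether group. In electronic energy one finds a barrier of 5.0 kcal/mol for the trifluoromethoxy member and of 6.4 kcal/mol for the methoxy member: the two lie 1.4 kcal/mol apart, and the trifluoromethoxy member has the lower barrier. The barriers in free energy are 21.6 kcal/mol for the trifluoromethoxy member and 22.4 kcal/mol for the methoxy member, a gap of 0.8 kcal/mol: too close to call. Between electronic energy and free energy the two barriers move by +16.6 kcal/mol (the trifluoromethoxy member) and +16.0 kcal/mol (the methoxy member); with its sign, as the methoxy member's barrier less the trifluoromethoxy member's, the gap reads +1.4 kcal/mol and then +0.8 kcal/mol: a move of 0.6 kcal/mol. Over 192 counted pairs, made of 165 reactions of this class, a gap moves by 0.5 kcal/mol in the median where a barrier moves by 15.6 kcal/mol (sizes alone), and by 0.9 kcal/mol or less in eight pairs of ten; the order that is called in electronic energy, in 120 pairs, stands in free energy in 101, is turned round in none and is too close to call in 19; the count takes in this pair too. Turning to a further pair of the class, the gap in free energy is estimated as the gap in electronic energy, plus or minus 0.9 kcal/mol in eight cases of ten; against a gap's 0.5 kcal/mol, a barrier's own median move is 15.6 kcal/mol: twice as much or more; none of these numbers says how accurate the harmonic treatment is. Worked on this pair: a move of 0.6 kcal/mol, within the allowance of 0.9 kcal/mol; and the order that is called in electronic energy cannot be called in free energy.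

How often such an estimate holds was counted on some computed cases of the class; for further cases it may hold less often.

B3LYP-D3(BJ)/def2-SVP puts the electronic barriers too low: on the same geometries ωB97M-V/def2-TZVP gives 14.6 kcal/mol for the trifluoromethoxy member and 15.5 kcal/mol for the methoxy member.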